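`[CH2:6]=[S+:4][O-:8].O=[N+]([O-])c1ccc([C:5]#[CH:1])cc1`

Let us look at what sits on the reacting atoms before anything else. On one molecule, C6 is a methylene end doubly bonded to S4, and S4 carries O8, with the plus charge drawn on sulfur and the minus charge on oxygen. On the other molecule, the triple bond C5-C1 has a hydrogen on C1 and a benzene ring on C5, and that ring bears a nitro group para to the alkyne. We write the whole step on the board: `[CH2:6]=[S+:4][O-:8].O=[N+]([O-])c1ccc([C:5]#[CH:1])cc1>>O=[N+]([O-])c1ccc([C:5]2=[CH:1][O:8][S:4][CH2:6]2)cc1`.

As drawn, from left to right, this step is a 1,3-dipolar cycloaddition of a sulfine (a thiocarbonyl oxide) to an alkyne.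

Two bonds form, C6-C5 and O8-C1, and the product has a five-membered ring made of C5, C1, O8, S4 and C6. C6-S4 drops to a single bond. C5-C1 is drawn triple on the left and double on the right. At the saddle point the reacting atoms form a ring of five atoms. The saddle point and the minima on both sides are optimised at B3LYP-D3(BJ)/def2-SVP, and each other level we write up is a single point on those geometries.

What do we want to know? How high is this barrier at the geometry's own level? What do the other levels give for the same saddle point? And how far apart do those numbers stand?

For the energies, what follows is electronic energy at B3LYP-D3(BJ)/def2-SVP in the gas phase wherever nothing else is named, with each barrier counted from the separated molecules. The calculation gives this saddle point a barrier of 12.4 kcal/mol in electronic energy above the separated molecules at B3LYP-D3(BJ)/def2-SVP in the gas phase. Next we change the basis set alone, and the same structures carry a barrier of 20.0 kcal/mol in electronic energy above the separated molecules at B3LYP-D3(BJ)/def2-TZVP//B3LYP-D3(BJ)/def2-SVP in the gas phase. Then we keep that basis set and change the functional, and on the same geometries we reach a barrier of 23.0 kcal/mol in electronic energy above the separated molecules at M06-2X/def2-TZVP//B3LYP-D3(BJ)/def2-SVP in the gas phase.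

Now the other end of the path, the product against the starting molecules. At the geometry's own level, the calculation arrives at a -66.7 kcal/mol reaction energy in electronic energy between the separate, relaxed molecules of the two sides at B3LYP-D3(BJ)/def2-SVP in the gas phase. With the new basis set, the same minima show a -47.6 kcal/mol reaction energy in electronic energy between the separate, relaxed molecules of the two sides at B3LYP-D3(BJ)/def2-TZVP//B3LYP-D3(BJ)/def2-SVP in the gas phase. The last level on the board shows a -53.0 kcal/mol reaction energy in electronic energy between the separate, relaxed molecules of the two sides at M06-2X/def2-TZVP//B3LYP-D3(BJ)/def2-SVP in the gas phase.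

What separates each level from the geometry's own level, taken in the same order? For the change of basis set, going from B3LYP-D3(BJ)/def2-SVP to B3LYP-D3(BJ)/def2-TZVP//B3LYP-D3(BJ)/def2-SVP, in electronic energy in the gas phase, raises the barrier, counted from the separated molecules, by 7.6 kcal/mol. For the last level on the board, going from B3LYP-D3(BJ)/def2-SVP to M06-2X/def2-TZVP//B3LYP-D3(BJ)/def2-SVP, in electronic energy in the gas phase, raises the barrier, counted from the separated molecules, by 10.6 kcal/mol.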